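I begin with what the forecaster could see: the structures, the bonds that change, the level and the medium. It could see no number from the calculation. I start from the reaction as drawn: `COC(=O)[C@:7]12[C@H](C)[C@@H](Br)[C@H:9]([CH:4]=[CH:5]1)[O:2][C:1]2=O>>COC(=O)[C:7]1=[CH:5][CH:4]=[CH:9][C@H](Br)[C@H]1C.O=[C:1]=[O:2]`.

As drawn, from left to right, this step is a retro-Diels-Alder loss of carbon dioxide from the bicyclic adduct of a 2-pyrone and an alkene.

I read the labels with care. C7 carries the ester group and is bonded to C1, the lactone carbonyl carbon. C9 is bonded to O2, and O2 is bonded to C1. Thus C1 and O2 make a two-atom bridge between C7 and C9. The carbon ring has six members and holds the drawn double bond between C4 and C5. I commit to the bond changes next. C7-C1 breaks. C9-O2 breaks. O2-C1 rises to a double bond in the departing carbon dioxide. C7-C5 rises to a double bond. C4-C9 rises to a double bond. C5-C4 drops to a single bond.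

Next, the forecast. The forecaster reasoned that the ester group on C7 would spread the developing radical character and ease the stretch of C7-C1. It thought the carbon-carbon bond softer than the carbon-oxygen bond. It judged that the oxygen on C9 would hold on more tightly. The forecaster concluded that C7-C1 should stretch further than C9-O2 at the transition state. The forecaster expected a transition state around the middle of the path, because it judged the step exothermic with its product features only partly developed. The forecaster reasoned that the loss of a very stable small molecule and the gain of a conjugated diene would give a strong driving force. It judged that the extrusion would need heat and would not be hard.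

Now the calculation. The saddle point has a single imaginary frequency of 594i cm-1.

I take the carbon-carbon bond now. The path opens with a C7-C1 distance of 1.54 Å at the reactant end of the path. The optimised saddle point has a C7-C1 distance of 1.89 Å at the transition state. The forecast of 2.18 Å for C7-C1 came out 0.29 Å too long.

Now the carbon-oxygen bond. Its starting value is a C9-O2 distance of 1.44 Å at the reactant end of the path. In the saddle-point structure I find a C9-O2 distance of 2.07 Å at the transition state. The forecast of 2.02 Å for C9-O2 came out 0.05 Å too short, which counts as a hit.

I want a second measure of progress. By bond order is meant the Wiberg bond order in the IAO basis, by charge the IAO charge, at B3LYP-D3(BJ)/def2-SVP. The two breaking bonds show a bond order of 0.50 for C7-C1 at the transition state and a bond order of 0.32 for C9-O2. Around the carbon ring I read a bond order of 1.25 for C7-C5, a bond order of 1.38 for C4-C9 and a bond order of 1.48 for C5-C4. The departing fragment has a bond order of 1.53 for O2-C1. On the oxygen I set a charge of -0.33 e on O2 at the reactant end of the path beside a charge of -0.40 e on O2 at the transition state.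

How far has each breaking bond come? C7-C1 has covered 45% of the way to its product bond order, and C9-O2 has covered 65% of the way to its product bond order. C9-O2 is further along than C7-C1 at the transition state. The blind forecast that C7-C1 would stretch further than C9-O2 does not hold. On average the two breaking bonds stand at 55% of their change in bond order at the transition state. The blind forecast that the transition state would be central holds: this is a central transition state. The path has a single stage.

Energies remain. Energies are given in electronic energy at PBE0-D3(BJ)/def2-SVP//B3LYP-D3(BJ)/def2-SVP in the gas phase, unless something else is named, and a barrier is counted from the reactant at its lowest located minimum. The calculation puts the two sides at a reaction energy of -4.4 kcal/mol in electronic energy between the separate, relaxed molecules of the two sides at PBE0-D3(BJ)/def2-SVP//B3LYP-D3(BJ)/def2-SVP in the gas phase. The climb to the saddle point comes out as a barrier of 36.5 kcal/mol in electronic energy above the reactant at its lowest located minimum at PBE0-D3(BJ)/def2-SVP//B3LYP-D3(BJ)/def2-SVP in the gas phase. The blind forecast of 27.0 kcal/mol for the barrier in electronic energy above the reactant at its lowest located minimum at PBE0-D3(BJ)/def2-SVP//B3LYP-D3(BJ)/def2-SVP in the gas phase came out 9.5 kcal/mol too low.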